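Student: How does this bicyclic compound give up carbon dioxide, and how high is the climb?

Tutor: Let us begin with the reactant itself, `O=[N+]([O-])[C@@H]1[C@H](C2CC2)[C@@H:1]2[CH:6]=[CH:7][C@H:4]1[C:5](=O)[O:3]2`. C1 and C4 are the two bridgeheads, and three bridges join them. One bridge is the double bond between C6 and C7. The second is a pair of carbons: the one next to C1 carries the cyclopropyl group, and the one next to C4 carries the nitro group. The third is the ester link: O3 is bonded to C1, C5 is bonded to C4, and C5 also carries a carbonyl oxygen. C1, C6, C7, C4 and the two substituted carbons make up a six-membered ring.

Here is the whole step as drawn: `O=[N+]([O-])[C@@H]1[C@H](C2CC2)[C@@H:1]2[CH:6]=[CH:7][C@H:4]1[C:5](=O)[O:3]2>>O=[C:5]=[O:3].O=[N+]([O-])[C@@H]1[C@H](C2CC2)[CH:1]=[CH:6][CH:7]=[CH:4]1`. As drawn, from left to right, this step is a retro-Diels-Alder loss of carbon dioxide from the bicyclic adduct of a 2-pyrone and an alkene.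

Now read the two sides against each other. Two bonds break, C4-C5 and C1-O3. C5 and O3 leave with the carbonyl oxygen as `O=[C:5]=[O:3]`. O3-C5 rises to a double bond. In the ring, C6-C7 drops to a single bond, and C4-C7 and C6-C1 each rise to a double bond. What remains is `O=[N+]([O-])[C@H]1C=CC=C[C@H]1C1CC1`, the six-membered ring with its nitro and cyclopropyl groups in place.

We can now follow the atoms along the path, and two conventions come with that. Barriers are counted from the minimum at the reactant end of the path; unless something else is named they are given in electronic energy, in the gas phase, at B3LYP-D3(BJ)/def2-SVP. Also, by bond order is meant the Wiberg bond order in the IAO basis.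

Take C4-C5 and C1-O3, the two bonds that break. 4% into the stretch of the path in which the bonds change, the electronic energy at B3LYP-D3(BJ)/def2-SVP in the gas phase stands at 9.6 kcal/mol above the minimum at the reactant end of the path; C4-C5 is 1.54 Å long (bond order 0.90), C1-O3 is 1.65 Å long (0.79).

How high does the path go? The climb comes out as a 30.7 kcal/mol barrier in electronic energy above the minimum at the reactant end of the path at B3LYP-D3(BJ)/def2-SVP in the gas phase. Beside it stands a 37.6 kcal/mol barrier in electronic energy above the minimum at the reactant end of the path at ωB97M-V/def2-TZVP//B3LYP-D3(BJ)/def2-SVP in the gas phase.

Where on the path does the transition state lie? The transition state lies at 51% of the stretch of the path in which the bonds change.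

How far have the breaking bonds come there? The two breaking bonds have made 54% of their change in bond order at the transition state, on average: by that measure (under 40% early, over 60% late) it is central; where it lies on the way, in per cent of the stretch, is another measure.

Do C1-O3 and C4-C5 change together, or one after the other? Along the path C4-C5 lags behind C1-O3. C1-O3 reaches half of its change at 37% of the stretch of the path in which the bonds change, and C4-C5 reaches half of its change at 59% of that stretch. Along the path the bonds change in one stage.

Return to C4-C5 and C1-O3. 98% into the stretch of the path in which the bonds change, the electronic energy at B3LYP-D3(BJ)/def2-SVP in the gas phase stands at 12.1 kcal/mol above the minimum at the reactant end of the path; C4-C5 is 2.38 Å long (bond order 0.08), C1-O3 is 2.53 Å long (0.02). The point at 98% of that stretch is not the path's end: its energy stands 20.7 kcal/mol above the minimum at the product end of the path. The calculation finds a -8.6 kcal/mol reaction energy in electronic energy between the minima at the two ends of the path at B3LYP-D3(BJ)/def2-SVP in the gas phase.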